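`O=C[C@@H:9]1[CH:6]=[CH:4][O:8]1>>O=C/[CH:9]=[CH:6]/[CH:4]=[O:8]`

`C[Si](C)(C)[C@H:9]1[CH:6]=[CH:4][O:8]1>>C[Si](C)(C)/[CH:9]=[CH:6]/[CH:4]=[O:8]`

Read from left to right, both reactions drawn here are of one class: each is a four-electron ring opening of a 2H-oxete.

The formyl member and the trimethylsilyl member share a four-membered ring of three carbons and one oxygen. Around that ring the atoms run O8, C4, C6, C9 and back to O8, with a double bond between C4 and C6; C9 is the saturated ring carbon and carries one hydrogen. In both members the O8-C9 bond breaks and the ring opens. In the same step C4-C6 drops to a single bond, C6-C9 rises to a double bond, and O8-C4 rises to a double bond. The one group that is changed sits on C9, an atom of the breaking bond: a formyl group in the formyl member, a trimethylsilyl group, bound through silicon, in the trimethylsilyl member. Each product is an open chain with a trans C6-C9 double bond and an aldehyde at C4. The formyl member ends as a dialdehyde, the trimethylsilyl member as an unsaturated aldehyde with silicon on C9.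

For either member a barrier is the height above the reactant at its lowest located minimum; no structure is optimised anew in the solvent model: the geometries are the gas-phase ones; the barriers are given in electronic energy, all of them at B3LYP-D3(BJ)/def2-SVP; at 1.0 kcal/mol or less a gap counts as too close to call.

The formyl member comes to a barrier of 27.0 kcal/mol in the gas phase, the trimethylsilyl member to one of 25.4 kcal/mol: the trimethylsilyl member has the lower barrier, by 1.6 kcal/mol.

In a conductor-like polarizable continuum model of acetonitrile, the formyl member has a barrier of 26.3 kcal/mol and the trimethylsilyl member one of 24.1 kcal/mol: the two lie 2.2 kcal/mol apart, and the trimethylsilyl member has the lower barrier.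

From the gas phase to the conductor-like model of acetonitrile the formyl member's barrier moves by -0.7 kcal/mol and the trimethylsilyl member's by -1.3 kcal/mol; the gap, the trimethylsilyl member's barrier less the formyl member's, goes from -1.6 kcal/mol to -2.2 kcal/mol: a move of 0.6 kcal/mol.

Taking the counted pairs of the class together, 368 pairs of 264 reactions, a barrier's move has a median size of 1.8 kcal/mol, a gap's move one of 0.4 kcal/mol, and eight of ten gaps move by no more than 0.9 kcal/mol; the order that is called in the gas phase, in 296 pairs, stands in the conductor-like model of acetonitrile in 287, is turned round in none and is too close to call in 9; this pair is among those counted.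

For a further pair of this class, take the gap in the gas phase as the estimate of the gap in the conductor-like model of acetonitrile, usually to within 0.9 kcal/mol; a single barrier is another matter: its median move, 1.8 kcal/mol, is at least twice the gap's, 0.4 kcal/mol; none of these numbers says how accurate the continuum model is.

This pair's gap moves by 0.6 kcal/mol, within the allowance of 0.9 kcal/mol; the trimethylsilyl member has the lower barrier in the gas phase and in the conductor-like model of acetonitrile alike: the order holds.

How often such an estimate holds was counted on some computed cases of the class; for further cases it may hold less often.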